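`c1coc([C@@H:2]([CH3:9])[O:6][CH:8]=[O:1])c1`

What changes at the transition state when the group on C2 goes from 2-fluorophenyl to 2-furyl?

The 2-furyl member starts from `[CH3:9][C@@H:2]([O:6][CH:8]=[O:1])c1ccco1`, the 2-fluorophenyl member from `[CH3:9][C@@H:2]([O:6][CH:8]=[O:1])c1ccccc1F`. Each is an ester of formic acid, and C2 also carries the methyl carbon C9. The labelled step for the 2-furyl member: `c1coc([C@@H:2]([CH3:9])[O:6][CH:8]=[O:1])c1>>c1coc([CH:2]=[CH2:9])c1.[O:6]=[CH:8][OH:1]`. Reading it off, H9-C9 breaks, H9-O1 forms and C2-O6 breaks. C9-C2 rises to a double bond, O6-C8 rises to a double bond, and C8-O1 drops to a single bond. Out come the alkene `[CH2:9]=[CH:2]c1ccco1` and formic acid `[O:6]=[CH:8][OH:1]`. The 2-fluorophenyl member goes the same way to its own alkene, `[CH2:9]=[CH:2]c1ccccc1F`. At the transition state the reacting atoms form a ring of six atoms: C2, O6, C8, O1, H9 and C9.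

The one change sits directly on C2, an atom that loses its bond to O6. The 2-furyl group is a five-membered ring with its oxygen next to the point of attachment. The 2-fluorophenyl group is a six-membered ring with fluorine on the carbon next to the point of attachment.

Open questions: does the barrier move, and in which direction? How far has C2-O6 come against the two bonds to H9? What charge do C2 and O6 carry? How evenly do the bonds change?

Convention for these notes: barriers are counted from the reactant at its lowest located minimum; unless something else is named they are given in electronic energy, in the gas phase, at ωB97M-V/def2-TZVP//B3LYP-D3(BJ)/def2-SVP. On the barrier, from the 2-fluorophenyl member to the 2-furyl member the barrier in electronic energy above the reactant at its lowest located minimum at ωB97M-V/def2-TZVP//B3LYP-D3(BJ)/def2-SVP in the gas phase goes down by 2.4 kcal/mol, from 49.6 kcal/mol to 47.2 kcal/mol.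

Now the two transition states, one at a time. For what comes next, the charges are IAO charges and the bond orders are of Wiberg's kind, in the IAO basis, at B3LYP-D3(BJ)/def2-SVP. The group stands on C2. The bond to ask about now is C2-O6. C2-O6 is further along than H9-O1 at the transition state of the 2-furyl member, and at the transition state of the 2-furyl member, C2-O6 is further along than H9-C9. Over in the other member, C2-O6 is further along than H9-O1 at the transition state of the 2-fluorophenyl member, and C2-O6 is further along than H9-C9 at the transition state of the 2-fluorophenyl member.

What about the hydrogen transfer and the atoms around it? The two members are about the same in the mean share of their change in bond order that the three forming and breaking bonds have made, the charge on H9, the charge on C9 and the charge on O1, all at the transition state.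

Then the two ends of C2-O6. The charge on C2 at the transition state of the 2-fluorophenyl member, 0.10 e, is more positive than that at the transition state of the 2-furyl member, 0.07 e, and the charge on O6 at the transition state of the 2-fluorophenyl member, -0.50 e, is more positive than that at the transition state of the 2-furyl member, -0.53 e.

How evenly do the bonds change? The synchronicity at the transition state of the 2-fluorophenyl member, 0.80, is larger than that at the transition state of the 2-furyl member, 0.73.

Where on the path do the two saddle points stand? The transition state is central in both members.

Where does the step end? The reaction energy in electronic energy between the separate, relaxed molecules of the two sides at ωB97M-V/def2-TZVP//B3LYP-D3(BJ)/def2-SVP in the gas phase for the 2-furyl member, 16.4 kcal/mol, is lower than that for the 2-fluorophenyl member, 18.3 kcal/mol.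

Back to the barrier once more: the barrier in electronic energy above the reactant at its lowest located minimum at B3LYP-D3(BJ)/def2-SVP in the gas phase for the 2-furyl member, 39.9 kcal/mol, is lower than that for the 2-fluorophenyl member, 43.5 kcal/mol.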